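The ring of four reacting atoms at the saddle point of `C[N:7]([N:9]=O)[C:8](=O)[CH3:5]>>C[N:7]=[C:8]=O.O=[N:9][CH3:5]` is made up of C5, C8, N7 and N9: which bonds change in it, and what does the one reactant become? Sorted by what happens to the bonds, this step stands with steps that start from one molecule, from a public data set, recomputed at one level, in which likewise a carbon-nitrogen bond forms, a carbon-carbon bond breaks, a nitrogen-nitrogen bond breaks and a carbon-nitrogen single bond becomes a double bond. The sorting looks at the changing bonds and at which of them share an atom, at nothing beyond in the molecule; the members hold up to 9 non-hydrogen atoms.

The reactant `C[N:7]([N:9]=O)[C:8](=O)[CH3:5]` is an amide with a nitroso group on its nitrogen. N7 is that nitrogen, and it bears three atoms by single bonds: a methyl carbon, the carbonyl carbon C8 and the nitroso nitrogen N9. C8 bears a double bond to oxygen and a single bond to C5, the carbon of the acetyl methyl group. N9 bears a double bond to its own oxygen and nothing else beyond N7. C5-C8 breaks, which takes the methyl group off the carbonyl carbon. N7-N9 breaks, which parts the nitroso group from the amide nitrogen. C5-N9 forms, and this new bond puts the methyl group on the nitroso nitrogen. N7-C8 rises to a double bond. One molecule becomes two. `C[N:7]=[C:8]=O` is methyl isocyanate, in which C8 now bears two double bonds, one to N7 and one to oxygen. `[CH3:5][N:9]=O` is nitrosomethane, in which N9 now bears C5.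

Measured from the minimum at the reactant end of the path, the two barriers share one level, B3LYP-D3(BJ)/def2-SVP in the gas phase, which also gave geometries and harmonic frequencies; in this class one molecule passes through the saddle point. A barrier with zero-point energy is the electronic barrier plus the change in the energy that vibrations retain at absolute zero. -3.6 kcal/mol: that is the correction of this step, whose barrier is 76.8 kcal/mol in electronic energy and 73.2 kcal/mol with zero-point energy. The class is counted over 55 steps: their median correction is -3.0 kcal/mol, and four in five of them fall between -3.9 kcal/mol and -1.9 kcal/mol; the step told here lies inside that range. On a further step of the class take 3.0 kcal/mol off the electronic barrier and keep a margin of 1.1 kcal/mol: that held in at least four of five counted steps. The rule's answer for this step is 73.8 kcal/mol, the calculated barrier 73.2 kcal/mol; they part by 0.6 kcal/mol: inside the margin.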